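`C[B:5](C)[C@H:1]1[CH:8]=[CH:3][CH:7]=[C:2]1c1ccc(Br)cc1`

B5-C2 has to form and B5-C1 has to break in this reaction: `C[B:5](C)[C@H:1]1[CH:8]=[CH:3][CH:7]=[C:2]1c1ccc(Br)cc1>>C[B:5](C)[C@@:2]1(c2ccc(Br)cc2)[CH:1]=[CH:8][CH:3]=[CH:7]1`. The step drawn here, read from left to right, is a [1,5]-sigmatropic shift of a boryl group around a cyclopentadiene ring.

Notes on the reactant. It has one five-membered carbon ring, and going round it the atoms run C1, C8, C3, C7, C2 and back to C1. C1 is the one saturated ring carbon: it carries a hydrogen and the dimethylboryl group. B5 has three bonds, two to methyl groups and one to C1, and the molecule has no formal charge anywhere. As drawn, the ring has two double bonds, C8-C3 and C7-C2, with the single bond C3-C7 between them. C8, C3 and C7 carry one hydrogen each. C2, the ring neighbour of C1, has no hydrogen: it carries the para-bromophenyl group, whose bromine stands opposite the point of attachment on the benzene ring.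

B5 therefore ends up on the ring carbon that holds the aryl group. All the other changes are in the ring bonds. C1-C8 rises to a double bond. C7-C3 rises to a double bond. C2-C7 drops to a single bond. C3-C8 drops to a single bond.

What is new in the product: C2 is now the saturated ring carbon, bearing the dimethylboryl group and the aryl group on one centre, and C1 is a doubly bonded ring carbon that still has its hydrogen.

Electronic energies in the gas phase, barriers from the reactant at its lowest located minimum; both levels on geometries from B3LYP-D3(BJ)/def2-SVP. This step's barrier is 10.6 kcal/mol at B3LYP/def2-SVP and 9.7 kcal/mol at B3LYP-D3(BJ)/def2-SVP: it moves by -0.9 kcal/mol. In its class, 38 steps computed alike, the same change comes to +0.1 kcal/mol in the median and to between -0.9 kcal/mol and +0.8 kcal/mol in eight of ten: this step lies at the lower edge of that span. The class's median move, +0.1 kcal/mol, is small: what counts on a next step of this class computed alike is the allowance: the barrier at B3LYP/def2-SVP with the median added came within 1.0 kcal/mol of the barrier at B3LYP-D3(BJ)/def2-SVP in eight of ten or more of these steps. On this step itself 10.6 kcal/mol with the median added gives 10.7 kcal/mol, 1.0 kcal/mol from the 9.7 kcal/mol at B3LYP-D3(BJ)/def2-SVP: within that allowance; without the median added the miss is 0.9 kcal/mol; this step is itself among the 38 steps counted.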